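`Clc1ccc(/[CH:7]=[S+:2]/[O-:6])cc1.C1CC1[C:9]#[CH:1]`

Question: how high is the barrier of this step, once the different ways of quoting one and the same saddle point are set side by side?

The ring of atoms in which the bonds change has five members, C7, S2, O6, C9 and C1, and it belongs to the step `Clc1ccc(/[CH:7]=[S+:2]/[O-:6])cc1.C1CC1[C:9]#[CH:1]>>Clc1ccc([C@H:7]2[S:2][O:6][C:9](C3CC3)=[CH:1]2)cc1`. As drawn, from left to right, this step is a 1,3-dipolar cycloaddition of a sulfine (a thiocarbonyl oxide) to an alkyne. In the drawn sulfine, C7 carries the chlorophenyl ring and one hydrogen, and S2 carries O6. The alkyne ends in C1, which bears a hydrogen, and its inner carbon C9 bears the cyclopropyl group. Two bonds form: C7-C1 is one new bond and O6-C9 is the other. C7-S2 drops to a single bond. C1-C9 is drawn triple in the alkyne and double in the product.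

The structures name the bonds and leave the energy open. How high does the saddle point stand above the separated molecules? Where does it stand when other kinds of energy take the place of the bare electronic energy? What does a change of method do on the same geometries, and what does a solvent continuum do?

Barriers are counted from the separated molecules; unless something else is named they are given in electronic energy, in the gas phase, at ωB97M-V/def2-TZVP//B3LYP-D3(BJ)/def2-SVP. On this footing the saddle point carries a barrier in electronic energy above the separated molecules at ωB97M-V/def2-TZVP//B3LYP-D3(BJ)/def2-SVP in the gas phase that comes to 18.4 kcal/mol.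

The zero-point term comes in next, and the step shows a barrier in electronic energy with zero-point energy above the separated molecules at ωB97M-V/def2-TZVP//B3LYP-D3(BJ)/def2-SVP in the gas phase that comes to 19.3 kcal/mol. For enthalpy the calculation yields a barrier in enthalpy above the separated molecules at ωB97M-V/def2-TZVP//B3LYP-D3(BJ)/def2-SVP in the gas phase that comes to 18.9 kcal/mol.

The quantity that comes next is the one that transition-state theory places in the exponent of the rate constant, a difference of thermodynamic potentials at fixed temperature and pressure.

The harmonic treatment gives a barrier in free energy (harmonic, 1 atm) above the separated molecules at ωB97M-V/def2-TZVP//B3LYP-D3(BJ)/def2-SVP in the gas phase that comes to 31.8 kcal/mol. Treating the low modes after Grimme, the same saddle point has a barrier in free energy (low modes after Grimme, 1 atm) above the separated molecules at ωB97M-V/def2-TZVP//B3LYP-D3(BJ)/def2-SVP in the gas phase that comes to 32.8 kcal/mol. With the standard state changed, the harmonic figure is a barrier in free energy (harmonic, 1 M) above the separated molecules at ωB97M-V/def2-TZVP//B3LYP-D3(BJ)/def2-SVP in the gas phase that comes to 29.9 kcal/mol. The matching figure for the Grimme treatment is a barrier in free energy (low modes after Grimme, 1 M) above the separated molecules at ωB97M-V/def2-TZVP//B3LYP-D3(BJ)/def2-SVP in the gas phase that comes to 30.9 kcal/mol.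

Now the method changes and the geometries stay: keeping the structures of the saddle point and of the minima on both sides as B3LYP-D3(BJ)/def2-SVP gave them, the barrier in electronic energy above the separated molecules in the gas phase is 9.7 kcal/mol at B3LYP-D3(BJ)/def2-SVP, 14.2 kcal/mol at M06-2X/6-311+G(d,p), 8.9 kcal/mol at PBE0-D3(BJ)/def2-SVP and 18.4 kcal/mol at ωB97M-V/def2-TZVP. Set against the geometry's own level, in electronic energy in the gas phase, the change from B3LYP-D3(BJ)/def2-SVP to M06-2X/6-311+G(d,p)//B3LYP-D3(BJ)/def2-SVP raises the barrier, counted from the separated molecules, by 4.5 kcal/mol. For the other hybrid functional, in electronic energy in the gas phase, the change from B3LYP-D3(BJ)/def2-SVP to PBE0-D3(BJ)/def2-SVP//B3LYP-D3(BJ)/def2-SVP moves the barrier, counted from the separated molecules, by 0.8 kcal/mol, which counts as about the same.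

The solvent continua come last. Going from the gas phase to a conductor-like polarizable continuum model of acetonitrile at B3LYP-D3(BJ)/def2-SVP, in electronic energy, raises the barrier, counted from the separated molecules, by 3.0 kcal/mol. Going from the gas phase to the SMD (solvation model based on density) continuum model of acetonitrile at B3LYP-D3(BJ)/def2-SVP, in electronic energy, raises the barrier, counted from the separated molecules, by 2.6 kcal/mol. Going from the gas phase to a conductor-like polarizable continuum model of toluene at B3LYP-D3(BJ)/def2-SVP, in electronic energy, raises the barrier, counted from the separated molecules, by 1.7 kcal/mol. Going from the gas phase to the SMD (solvation model based on density) continuum model of toluene at B3LYP-D3(BJ)/def2-SVP, in electronic energy, raises the barrier, counted from the separated molecules, by 1.6 kcal/mol.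

The path ends in the closed ring of `Clc1ccc([C@@H]2C=C(C3CC3)OS2)cc1`. The geometry's own level gives a reaction energy in electronic energy between the minima at the two ends of the path at B3LYP-D3(BJ)/def2-SVP in the gas phase that comes to -54.6 kcal/mol. The path also has a reaction energy in electronic energy between the minima at the two ends of the path at ωB97M-V/def2-TZVP//B3LYP-D3(BJ)/def2-SVP in the gas phase that comes to -48.3 kcal/mol.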